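`C[N+:1](=[CH2:4])[N-:6]C(=O)C(F)(F)F.Clc1cccc([C:3]#[CH:8])c1>>C[N:1]1[CH2:4][C:3](c2cccc(Cl)c2)=[CH:8][N:6]1C(=O)C(F)(F)F`

`COC(=O)[N-:6][N+:1](C)=[CH2:4].Clc1cccc([C:3]#[CH:8])c1>>COC(=O)[N:6]1[N:1](C)[CH2:4][C:3](c2cccc(Cl)c2)=[CH:8]1`

Taken from left to right as drawn, each of the two reactions is a 1,3-dipolar cycloaddition of an azomethine imine to an alkyne.

The one change between the two structures is the group on a carbonyl carbon: a trifluoromethyl group in the trifluoromethyl member, a methoxy group in the methoxy member. On the left-hand side of each reaction stand two molecules. One is the azomethine imine: its methylene end, C4, is double-bonded to N1, which carries a methyl group and a formal positive charge, and N1 is bonded to N6, which carries a formal negative charge and the carbonyl carbon. The other is a terminal alkyne, the same in both members, whose triple bond joins C3, bearing a chlorophenyl ring, to C8, bearing hydrogen. On the right-hand side of each reaction stands one molecule with a five-membered ring and no formal charges. Its ring atoms run N1, C4, C3, C8, N6. Two new bonds are present there, C4-C3 and N6-C8, in both members. C4-N1 drops to a single bond, and C3-C8, triple on the left-hand side, is a double bond on the right-hand side. On both sides the carbonyl carbon stands between the changed group and N6, which places that group one atom removed from an atom whose bonds change.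

Reaction energies are ranked with their signs, the more negative being the lower, and not ranked at 1.0 kcal/mol or less apart; at neither level is a structure relaxed again: reactants and products stand as optimised at B3LYP-D3(BJ)/def2-SVP; what is compared throughout is the electronic reaction energy in the gas phase; for both members the reaction energy is taken between the separate, relaxed molecules of the two sides, right-hand side less left-hand side.

For the reaction energy at M06-2X/def2-TZVP the calculation returns -56.2 kcal/mol for the trifluoromethyl member and -64.9 kcal/mol for the methoxy member: a difference of 8.7 kcal/mol, and the methoxy member lies lower.

Taken at ωB97M-V/def2-TZVP, the reaction energy is -58.8 kcal/mol in the trifluoromethyl member's case and -68.0 kcal/mol in the methoxy member's; the difference comes to 9.2 kcal/mol, and the lower value belongs to the methoxy member.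

Run the methoxy member's reaction forwards and the trifluoromethyl member's backwards, on paper: the energy of that exchange is the methoxy member's reaction energy less the trifluoromethyl member's.

As the level changes, the trifluoromethyl member's reaction energy shifts by -2.6 kcal/mol, the methoxy member's by -3.1 kcal/mol; the difference reads -8.7 kcal/mol at M06-2X/def2-TZVP and -9.2 kcal/mol at ωB97M-V/def2-TZVP and so changes by 0.5 kcal/mol.

For 263 counted pairs from 257 reactions of the class, a reaction energy shifts by 3.2 kcal/mol in the median, a difference by 0.3 kcal/mol (sizes only); eight in ten differences change by 0.6 kcal/mol at most; a lower member can be named at M06-2X/def2-TZVP in 212 pairs: at ωB97M-V/def2-TZVP the same member is lower in 202, the other in none, and the call is too close in 10; the pairs counted for the class include this pair.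

In the case of one more pair from this class, take the difference as it stands at M06-2X/def2-TZVP and use that value at ωB97M-V/def2-TZVP: eight pairs out of ten stay within 0.6 kcal/mol; in 202 of the 212 ranked pairs the lower member stays the same; a difference changes by 0.3 kcal/mol in the median, a reaction energy on its own shifts by 3.2 kcal/mol: at least twice as much; the accuracy of either level is not what these counts test.

This pair's own difference changes by 0.5 kcal/mol between the two settings, within the rule's 0.6 kcal/mol; the methoxy member stays the lower member, at M06-2X/def2-TZVP and at ωB97M-V/def2-TZVP.

How often such an estimate holds was counted on some computed cases of the class; for further cases it may hold less often.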